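What happens to the atoms in this step, and how high is its barrier?

Good question; let us take it slowly, and look at the groups around the reacting atoms in the drawing: `C=[C:4](N)[CH:6](C)[C-:1]=[NH2+:8]>>C=[C:4](N)/[C:1]([NH2:8])=[CH:6]\C`. A class here gathers steps in which the same bonds change; in this step a carbon-carbon bond forms, a carbon-carbon bond breaks, a carbon-carbon single bond becomes a double bond and a carbon-nitrogen double bond becomes a single bond; its fellow members are steps that start from one molecule, from a public data set, recomputed here. For the class it counts which bonds change and which of them share an atom, nothing else in the molecule; no member has more than 9 non-hydrogen atoms.

Take the reactant one atom at a time. C6 bears a methyl group and one hydrogen, and it is bonded to both C1 and C4. C4 has three neighbours: C6, the nitrogen of an amino group, and a methylene end joined to it by a double bond. C1 has two neighbours, C6 and N8, and it bears the formal negative charge. N8 is double-bonded to C1, holds two hydrogens and bears the formal positive charge, so the two opposite charges stand on adjacent atoms of a neutral molecule.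

Now the changes, bond by bond. C1-C4 forms and C4-C6 breaks. C1-N8 drops to a single bond, and C1-C6 rises to a double bond. At the saddle point C1, C4 and C6 form a three-membered ring, and N8 lies outside it. The product is an uncharged diene: C1 now bears C4, an amino group and the double bond to C6, while C6 now bears the methyl group, its hydrogen and that double bond.

In this class one molecule passes through the saddle point; level, geometries and harmonic frequencies: B3LYP-D3(BJ)/def2-SVP, gas phase; both barriers count from the minimum at the reactant end of the path. No vibration is ever at rest; what all of them keep at absolute zero is the zero-point energy, and its change enters the barrier. For this step the calculation gives 39.6 kcal/mol in electronic energy and 37.5 kcal/mol with zero-point energy: its correction is -2.1 kcal/mol. Over 114 counted steps of the class: a median correction of -1.7 kcal/mol, -2.2 kcal/mol to -1.3 kcal/mol for four in five; this step's correction lies inside that range. For a further step of the class: its electronic barrier less 1.7 kcal/mol, margin 0.5 kcal/mol: enough in at least four of five counted steps. Here: 37.9 kcal/mol with the median correction, 37.5 kcal/mol by the calculation: 0.4 kcal/mol apart, inside the margin.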